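Question: what does "the barrier" mean for the addition of `CC#[N+][O-]` to `CC(C)=CCl`, and which numbers can stand under that name?

Start with the drawn structures. In the nitrile oxide `C[C:4]#[N+:2][O-:3]`, C4 bears a methyl group and is joined to N2, which carries the formal positive charge, while O3 carries the negative one. In the alkene `C[C:1](C)=[CH:8]Cl`, C1 bears two methyl groups, and C8 bears a chlorine and a hydrogen. In the product `C[C:4]1=[N:2][O:3][C:1](C)(C)[C@@H:8]1Cl`, C4-C8 is a new bond and O3-C1 is a new bond. The reacting atoms make a ring of five atoms at the transition state. C8-C1 drops to a single bond, and C4-N2 drops from a triple to a double bond.

The forecaster reasoned that additions of this kind should be easy, on the mistaken premise that a linear dipole would need to bend only slightly on the way to the transition state, when in fact a nitrile oxide has to bend considerably. It expected the three substituents on the alkene to hamper the approach at O3-C1. It also thought that the chlorine would make the alkene a weaker donor, so the climb should lie somewhat above that of a simple terminal alkene. For the reaction energy the forecaster argued that two pi bonds would be exchanged for two sigma bonds, which should release much energy. It expected the two methyl groups and the chlorine on the ring to take back part of that release.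

A convention comes before any energy: unless something else is named, an energy here is an electronic energy at ωB97M-V/def2-TZVP on geometries from B3LYP-D3(BJ)/def2-SVP in the gas phase, and a barrier is counted from the separated molecules. For the saddle point the calculation gives a barrier in electronic energy above the separated molecules at ωB97M-V/def2-TZVP//B3LYP-D3(BJ)/def2-SVP in the gas phase that comes to 14.9 kcal/mol. On this height, the blind forecast of 15.0 kcal/mol for the barrier in electronic energy above the separated molecules at ωB97M-V/def2-TZVP//B3LYP-D3(BJ)/def2-SVP in the gas phase came out 0.1 kcal/mol too high, which counts as a hit. The product side shows a reaction energy in electronic energy between the separate, relaxed molecules of the two sides at ωB97M-V/def2-TZVP//B3LYP-D3(BJ)/def2-SVP in the gas phase that comes to -49.7 kcal/mol. The blind forecast of -44.0 kcal/mol for the reaction energy in electronic energy between the separate, relaxed molecules of the two sides at ωB97M-V/def2-TZVP//B3LYP-D3(BJ)/def2-SVP in the gas phase came out 5.7 kcal/mol too high.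

Next, the starting point of the count. The two partners form a complex, and from it the same saddle point has a barrier in electronic energy above the complex of the two partners at ωB97M-V/def2-TZVP//B3LYP-D3(BJ)/def2-SVP in the gas phase that comes to 20.8 kcal/mol. At the level of the geometries, counted from the complex of the two partners the barrier in electronic energy at B3LYP-D3(BJ)/def2-SVP in the gas phase is 8.7 kcal/mol higher than counted from the separated molecules. One caution: in a basis of this size each partner borrows the other's basis functions once the two are close, which lowers the complex and the transition state by a few kcal/mol against the separated molecules (basis-set superposition).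

Then the level of theory. On the geometries optimised at B3LYP-D3(BJ)/def2-SVP, the saddle point's and those of the minima on both sides, the barrier in electronic energy above the separated molecules in the gas phase comes to 10.3 kcal/mol at B3LYP-D3(BJ)/def2-SVP, 17.2 kcal/mol at B3LYP/6-31G(d), 13.7 kcal/mol at PBE0-D3(BJ)/def2-TZVP and 14.9 kcal/mol at ωB97M-V/def2-TZVP. Against the geometry's own level, in electronic energy in the gas phase, the change from B3LYP-D3(BJ)/def2-SVP to B3LYP/6-31G(d)//B3LYP-D3(BJ)/def2-SVP raises the barrier, counted from the separated molecules, by 6.9 kcal/mol. Likewise, in electronic energy in the gas phase, the change from B3LYP-D3(BJ)/def2-SVP to PBE0-D3(BJ)/def2-TZVP//B3LYP-D3(BJ)/def2-SVP raises the barrier, counted from the separated molecules, by 3.4 kcal/mol.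

The medium is the remaining variable. For the aromatic solvent, going from the gas phase to a conductor-like polarizable continuum model of toluene at B3LYP-D3(BJ)/def2-SVP, in electronic energy, raises the barrier, counted from the separated molecules, by 1.2 kcal/mol, and going from the gas phase to the SMD (solvation model based on density) continuum model of toluene at B3LYP-D3(BJ)/def2-SVP, in electronic energy, raises the barrier, counted from the separated molecules, by 2.0 kcal/mol. For the nitrile solvent, going from the gas phase to a conductor-like polarizable continuum model of acetonitrile at B3LYP-D3(BJ)/def2-SVP, in electronic energy, raises the barrier, counted from the separated molecules, by 2.3 kcal/mol, and going from the gas phase to the SMD (solvation model based on density) continuum model of acetonitrile at B3LYP-D3(BJ)/def2-SVP, in electronic energy, raises the barrier, counted from the separated molecules, by 2.3 kcal/mol.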